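The step to work through: `C[C:8](=[CH2:2])[C:5](F)=[CH2:6].CCC/[CH:4]=[N:7]/C>>CCC[C@H:4]1[CH2:6][C:5](F)=[C:8](C)[CH2:2][N:7]1C`.

On seeing these structures the forecaster thought that a neutral imine carrying only alkyl groups would make a poor partner for a diene.

The step drawn here, read from left to right, is a hetero-Diels-Alder reaction of a diene with a heterodienophile.

Partner A is `[CH2:2]=[C:8](C)[C:5](=[CH2:6])F`, which bears C2, C5, C6 and C8, and partner B is `CCC/[CH:4]=[N:7]/C`, which bears C4 and N7.

Reading the drawing comes next. The methyl group sits on C8, the fluorine sits on C5, and the two methylene ends of the diene are C2 and C6. On the other molecule, C4 carries the propyl chain and a hydrogen, and N7 carries a methyl group. C6-C4 is a new bond and C2-N7 is a new bond, so a six-membered ring closes. C5-C8 rises to a double bond, and C6-C5, C8-C2 and C4-N7 each drop to a single bond. The transition state here is exo, and its reacting atoms form a ring of six.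

Now the rest of the forecast. The forecaster reasoned that no acceptor group would pull down the empty orbital of this imine, and that the lone pair on N7 would give no help. It reasoned that the methyl on C8 and the fluorine on C5 would make the diene modestly electron-rich, so that the diene should donate to the imine. The cost of bringing two molecules together should add a further penalty to the free energy. The forecaster concluded that the barrier should sit well above that of an activated case.

For the two new bonds, the forecaster reasoned that the accepting orbital of the imine would be larger on C4 than on N7. It expected the fluorine on C5 to enlarge the donating lobe at its neighbour C6. C6-C4 should therefore be the more advanced bond and the shorter one at the transition state, and C2-N7 should lag and stay longer. Both bonds should still be long at that point, and the diene should be only partly turned into its product double bond. The forecaster concluded that the transition state would be central.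

Now the calculation. The path has a single stage. The saddle point carries a single imaginary frequency of 527i cm-1. Of the stretching of the two forming bonds in the imaginary mode, C2-N7 makes up 75%.

Geometry comes next, beginning with the carbon-carbon bond that the ring needs. The optimised structure has a C6-C4 distance of 2.41 Å at the transition state. The forecast of 2.15 Å for C6-C4 turned out 0.26 Å too short.

On the carbon-nitrogen side, the same structure has a C2-N7 distance of 1.94 Å. The forecast of 2.35 Å for C2-N7 turned out 0.41 Å too long.

The finished ring has a C6-C4 distance of 1.55 Å at the product end of the path and a C2-N7 distance of 1.46 Å.

Bonding is the next thing to look at. Bond orders are Wiberg bond orders in the IAO basis and charges are IAO charges, at B3LYP-D3(BJ)/def2-SVP. The two forming bonds come out with a bond order of 0.29 for C6-C4 at the transition state and a bond order of 0.49 for C2-N7. Along the four carbons of partner A the calculation finds a bond order of 1.31 for C5-C8, a bond order of 1.51 for C6-C5 and a bond order of 1.37 for C8-C2. The drawn double bond of partner B comes in with a bond order of 1.55 for C4-N7.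

How far have the two forming bonds come? C6-C4 has made 30% of its change in bond order, and C2-N7 has made 48% of its change in bond order. The two forming bonds have made 39% of their change in bond order on average. The blind forecast that the transition state would be central does not hold: the saddle point is early.

Energies next. Unless the sentence names something else, read every energy as free energy (low modes after Grimme, 1 M) at M06-2X/def2-TZVP on geometries from B3LYP-D3(BJ)/def2-SVP in the gas phase and every barrier as measured from the separated molecules.

Start with what it costs to reshape the two molecules and what they get back from each other: the 22.7 kcal/mol of electronic energy to distort partner A, the 8.5 kcal/mol of electronic energy to distort partner B and the electronic interaction energy of -12.5 kcal/mol between them add up to the barrier of 18.7 kcal/mol in electronic energy above the separated molecules at B3LYP-D3(BJ)/def2-SVP in the gas phase.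

The whole step comes with a reaction energy of -14.7 kcal/mol in free energy (low modes after Grimme, 1 M) between the separate, relaxed molecules of the two sides at M06-2X/def2-TZVP//B3LYP-D3(BJ)/def2-SVP in the gas phase.

The last number is the climb itself, where the calculation arrives at a barrier of 37.1 kcal/mol in free energy (low modes after Grimme, 1 M) above the separated molecules at M06-2X/def2-TZVP//B3LYP-D3(BJ)/def2-SVP in the gas phase. The blind forecast of 34.0 kcal/mol for the barrier in free energy (low modes after Grimme, 1 M) above the separated molecules at M06-2X/def2-TZVP//B3LYP-D3(BJ)/def2-SVP in the gas phase turned out 3.1 kcal/mol too low.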